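`C[C:3](=[C:9](C)C)[NH:6][C:5](N)=O`

Start with the groups on the reacting atoms. C3 carries a methyl group and the nitrogen N6, and it is joined by a double bond to C9, which carries two methyl groups. That alkene has four substituents and no hydrogen on either carbon. N6 carries one hydrogen and is bonded to the carbonyl carbon C5. C5 carries its oxygen and an amino group. The reaction as drawn is `C[C:3](=[C:9](C)C)[NH:6][C:5](N)=O>>[H]/[N:6]=[C:3](\C)[C:9](C)(C)[C:5](N)=O`. Its class: steps of two public data sets, computed anew, in which bonds between the same elements form, break and change their order in the same pattern.

The reactant is a urea with an alkene carbon on one of its two nitrogens; the other nitrogen is a plain amino group. The product is an open-chain amide with an imine separated from it by C9. One bond forms, one breaks, and two change their order, all among the four atoms N6, C3, C9 and C5. N6-C5 breaks, and the urea nitrogen parts from the carbonyl carbon. C5-C9 forms, and that carbonyl carbon is now attached to the alkene carbon with the two methyl groups. N6-C3 rises to a double bond, and C3-C9 drops to a single bond. The hydrogen on N6 stays on N6, the three methyl groups stay on the carbons that held them, and C5 keeps its oxygen and its amino group. In the product, C9 is a quaternary carbon bearing two methyl groups, C3 and the amide carbon C5, and N6 is an imine nitrogen bearing one hydrogen. At the saddle point, N6, C3, C9 and C5 form a ring of four atoms.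

Counted from the minimum at the reactant end of the path: electronic energies, gas phase, geometries from B3LYP-D3(BJ)/def2-SVP throughout. 64.0 kcal/mol at B3LYP/def2-SVP, 63.0 kcal/mol at B3LYP-D3(BJ)/def2-SVP: this step's barrier moves by -1.0 kcal/mol between the two. The 196 steps of its class computed alike show -0.1 kcal/mol in the median for that change, eight of ten between -1.3 kcal/mol and +0.7 kcal/mol: this step lies inside that span. A small median move, -0.1 kcal/mol: what counts on a next step of this class computed alike is the allowance, 1.2 kcal/mol around the barrier at B3LYP/def2-SVP with the median added: it held in eight of ten or more of these steps. For this step the sum is 63.9 kcal/mol and the barrier at B3LYP-D3(BJ)/def2-SVP 63.0 kcal/mol: 0.9 kcal/mol apart, within the allowance; taken as it is, the barrier at B3LYP/def2-SVP misses that at B3LYP-D3(BJ)/def2-SVP by 1.0 kcal/mol; this step is itself among the 196 steps counted.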